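A: How high is the barrier for this step?

B: Start from the drawing, and the energies come at the end. `[Rh+2:5]<-1<-2<-3<-4(<-[cH]5[cH]4[cH]3[cH]2[cH-]15)(<-[n:3]1c2c(cccc2)c([C@@](O)(C)c2ccc(OC)cc2)nc1-c1[cH:4]n[nH]c1)[O:6]C(=[O:2])C(C)(C)C>>[Rh+2:5]<-1<-2<-3<-4<-5(<-[O:6]=C([OH:2])C(C)(C)C)([c:4]6c(c[nH]n6)-c6[n:3]5c5ccccc5c(n6)[C@](c5ccc(OC)cc5)(C)O)<-[cH]5[cH]4[cH]1[cH-]3[cH]25`

A: Where do the numbers come from?

B: Both geometries and energies were produced by OrbMol v2, which is a neural network potential.

A: What sits on the metal?

B: At the start Rh5 holds cyclopentadienyl and pivalate. The pivalate holds Rh5 through O6, and O2 is its outer oxygen. N3 also holds Rh5. It lies in a fused pair of six-membered rings, whose far side carries a tertiary alcohol with a methyl and a methoxyphenyl group. The carbon beside N3 bears a five-membered ring with two adjacent nitrogens, and in that ring C4 carries H4.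

A: Which atoms move?

B: By the drawing, Rh5-C4 and H4-O2 form, and C4-H4 breaks.

A: The step is a metalation of an aromatic carbon by rhodium, with the proton passed to a bound carboxylate.

B: The new ring has five members and contains Rh5, N3 and C4. O2 ends up carrying the former H4, and the acid stays on the metal through O6.

A: Does the start already place C4 near the metal?

B: At the start C4 is within reach of Rh5, a contact that is not drawn.

A: How does that contact develop?

B: Rh5-C4 passes from 2.53 Å through 2.20 Å at the transition state to 1.99 Å. At the saddle point the angle N3-Rh5-C4 is 78°, after the step 78°.

A: And the hydrogen on its way across?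

B: Before the step C4-H4 is 1.09 Å, at the transition state 1.25 Å. H4-O2 is 1.43 Å in the transition state and 0.98 Å after the step. The angle C4-H4-O2 is 163° in the transition structure.

A: What happens at O6 meanwhile?

B: Rh5-O6 runs from 2.02 Å through 2.05 Å at the saddle point to 2.11 Å. At the saddle point the angle O6-Rh5-C4 comes to 101°.

A: What stands behind the energies?

B: OrbMol v2 imitates ωB97M-V/def2-TZVPD, and a small network trained at this level on similar steps corrected its electronic energies.

A: Which form is the reference?

B: The barrier starts from the form with one free carboxylate arm, not from the chelate. Numbers mean gas-phase electronic energy, counted from the starting form.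

A: Then my opening question has its answer: this step has a 4.1 kcal/mol barrier.

B: A single starting conformer lies behind the barrier.

A: And where does the step end up?

B: The second minimum sits 19.4 kcal/mol below the first, which gives 23.5 kcal/mol for the reverse step.

A: What does the scale leave out?

B: Zero-point energy is not part of the electronic energies, and a hydrogen moves in this step. The complex bears one positive charge overall, and the counterion was left out.

A: This is a single step of the cycle, from a complex taken as formed.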